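In `FC(F)(F)[C:1]([CH:8]=[CH2:5])=[N+:7]=[N-:2]>>FC(F)(F)[C:1]1=[CH:8][CH2:5][N:2]=[N:7]1`, the trifluoromethyl group sits on C1, the diazo carbon, and the same carbon carries the vinyl group, whose C8 is bonded to C1 and whose methylene end is C5. The other end of the chain is the terminal nitrogen, N2. As drawn, C5-N2 is the new bond, C8-C1 rises to a double bond, and C5-C8 and C1-N7 each drop to a single bond. The product is drawn with a five-membered ring that keeps the trifluoromethyl group.

As drawn, from left to right, this step is a 1,5-electrocyclisation of a vinyldiazo compound to a 3H-pyrazole.

From these structures the forecaster reasoned that the trifluoromethyl group should stabilise the diazo reactant and make it less reactive. The forecaster expected a further cost for turning the vinyl group toward N2. Good orbital overlap across the five atoms should nevertheless ease the closure. The forecaster judged diazo compounds energy-rich and expected the ring closure to release energy. Closing the ring and losing the stabilisation of the diazo unit should temper that release.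

Energies are given in electronic energy at ωB97M-V/def2-TZVP//B3LYP-D3(BJ)/def2-SVP in the gas phase, unless something else is named, and a barrier is counted from the reactant at its lowest located minimum. For the climb to the saddle point, the calculation arrives at a barrier of 25.8 kcal/mol in electronic energy above the reactant at its lowest located minimum at ωB97M-V/def2-TZVP//B3LYP-D3(BJ)/def2-SVP in the gas phase. The blind forecast of 17.0 kcal/mol for the barrier in electronic energy above the reactant at its lowest located minimum at ωB97M-V/def2-TZVP//B3LYP-D3(BJ)/def2-SVP in the gas phase lies 8.8 kcal/mol under the calculated value.

Zero-point energy is the first term to be added to the bare electronic energy. With it the step stands at a barrier of 24.9 kcal/mol in electronic energy with zero-point energy above the reactant at its lowest located minimum at ωB97M-V/def2-TZVP//B3LYP-D3(BJ)/def2-SVP in the gas phase. Thermal terms then lead on to enthalpy. The step now shows a barrier of 24.3 kcal/mol in enthalpy above the reactant at its lowest located minimum at ωB97M-V/def2-TZVP//B3LYP-D3(BJ)/def2-SVP in the gas phase. The free energy of activation is the free energy of the saddle point minus that of the reactant, the quantity that enters the rate of the step. For this closure the calculation places it at a barrier of 25.7 kcal/mol in free energy (harmonic, 1 atm) above the reactant at its lowest located minimum at ωB97M-V/def2-TZVP//B3LYP-D3(BJ)/def2-SVP in the gas phase. The treatment of the low modes is the next variation. That treatment yields a barrier of 25.7 kcal/mol in free energy (low modes after Grimme, 1 atm) above the reactant at its lowest located minimum at ωB97M-V/def2-TZVP//B3LYP-D3(BJ)/def2-SVP in the gas phase. The standard state is the last variation. The two remaining values are a barrier of 25.7 kcal/mol in free energy (harmonic, 1 M) above the reactant at its lowest located minimum at ωB97M-V/def2-TZVP//B3LYP-D3(BJ)/def2-SVP in the gas phase and a barrier of 25.7 kcal/mol in free energy (low modes after Grimme, 1 M) above the reactant at its lowest located minimum at ωB97M-V/def2-TZVP//B3LYP-D3(BJ)/def2-SVP in the gas phase.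

The path also has a starting point of its own, the minimum at its reactant end. Here the climb comes to a barrier of 26.3 kcal/mol in electronic energy above the minimum at the reactant end of the path at ωB97M-V/def2-TZVP//B3LYP-D3(BJ)/def2-SVP in the gas phase.

The remaining question is where the step leads, which is to the ring `FC(F)(F)C1=CCN=N1`. Along the path the calculation has a reaction energy of -13.0 kcal/mol in electronic energy between the minima at the two ends of the path at ωB97M-V/def2-TZVP//B3LYP-D3(BJ)/def2-SVP in the gas phase. Beside it stands a reaction energy of -6.0 kcal/mol in electronic energy between the minima at the two ends of the path at B3LYP-D3(BJ)/def2-SVP in the gas phase. The last value is a reaction energy of -13.5 kcal/mol in electronic energy between the separate, relaxed molecules of the two sides at ωB97M-V/def2-TZVP//B3LYP-D3(BJ)/def2-SVP in the gas phase. The blind forecast of -27.0 kcal/mol for the reaction energy in electronic energy between the separate, relaxed molecules of the two sides at ωB97M-V/def2-TZVP//B3LYP-D3(BJ)/def2-SVP in the gas phase lies 13.5 kcal/mol under the calculated value.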